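Five reacting atoms form the ring at the saddle point of this step: `[CH2:8]=[N+:7]=[N-:4].O=[N+]([O-])c1cccc(C[C:2]#[CH:1])c1>>O=[N+]([O-])c1cccc(C[C:2]2=[CH:1][N:4]=[N:7][CH2:8]2)c1`. Three of them, C8, N7 and N4, belong to the diazo compound `C=[N+]=[N-]`. The other two, C1 and C2, are the alkyne carbons of `[CH:1]#[C:2]Cc1cccc([N+](=O)[O-])c1`; C2 carries the methylene group that leads to the nitro-substituted benzene ring, and C1 carries a hydrogen.

Which bonds change around this ring? Two bonds form: C8-C2 joins the carbon end of the diazo compound to the inner alkyne carbon, and N4-C1 joins its terminal nitrogen to the outer alkyne carbon. C8-N7 drops to a single bond, and C2-C1 drops to a double bond, as the product `O=[N+]([O-])c1cccc(CC2=CN=NC2)c1` shows. The step drawn here, read from left to right, is a 1,3-dipolar cycloaddition of a diazo compound to an alkyne.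

Where do the structures come from? The saddle point and the minima on both sides were optimised at B3LYP-D3(BJ)/def2-SVP in the gas phase, and each further level is a single point on those structures. Unless something else is named, barriers are counted from the separated molecules and given in electronic energy, in the gas phase, at B3LYP-D3(BJ)/def2-SVP.

What does a change of level do to the barrier of this one saddle point? The first single point keeps the basis set of the optimisation: from B3LYP-D3(BJ)/def2-SVP to B3LYP/def2-SVP//B3LYP-D3(BJ)/def2-SVP the barrier, counted from the separated molecules, rises by 6.2 kcal/mol; both barriers are in electronic energy in the gas phase. The second takes another basis set: from B3LYP-D3(BJ)/def2-SVP to B3LYP/6-31G(d)//B3LYP-D3(BJ)/def2-SVP the barrier, counted from the separated molecules, rises by 4.3 kcal/mol (this shift includes the effect of dropping the dispersion correction); both barriers are in electronic energy in the gas phase. A different density functional enters on the basis set of the optimisation: from B3LYP-D3(BJ)/def2-SVP to PBE0-D3(BJ)/def2-SVP//B3LYP-D3(BJ)/def2-SVP the barrier, counted from the separated molecules, moves by 0.9 kcal/mol: the two values count as about the same; both barriers are in electronic energy in the gas phase. That density functional on a second basis set closes the series: from B3LYP-D3(BJ)/def2-SVP to PBE0-D3(BJ)/def2-TZVP//B3LYP-D3(BJ)/def2-SVP the barrier, counted from the separated molecules, moves by 0.8 kcal/mol: the two values count as about the same; both barriers are in electronic energy in the gas phase.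

Which barrier stands at each level, then? The starting value is a barrier of 13.3 kcal/mol in electronic energy above the separated molecules at B3LYP-D3(BJ)/def2-SVP in the gas phase. The first single point carries a barrier of 19.5 kcal/mol in electronic energy above the separated molecules at B3LYP/def2-SVP//B3LYP-D3(BJ)/def2-SVP in the gas phase. The second carries a barrier of 17.6 kcal/mol in electronic energy above the separated molecules at B3LYP/6-31G(d)//B3LYP-D3(BJ)/def2-SVP in the gas phase. Next in the series comes a barrier of 12.4 kcal/mol in electronic energy above the separated molecules at PBE0-D3(BJ)/def2-SVP//B3LYP-D3(BJ)/def2-SVP in the gas phase. The series ends with a barrier of 14.1 kcal/mol in electronic energy above the separated molecules at PBE0-D3(BJ)/def2-TZVP//B3LYP-D3(BJ)/def2-SVP in the gas phase.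

And what separates the two sides of the step at these levels? The optimised structures start the series with a -54.5 kcal/mol reaction energy in electronic energy between the separate, relaxed molecules of the two sides at B3LYP-D3(BJ)/def2-SVP in the gas phase. The same order of levels brings a -49.0 kcal/mol reaction energy in electronic energy between the separate, relaxed molecules of the two sides at B3LYP/def2-SVP//B3LYP-D3(BJ)/def2-SVP in the gas phase, then a -53.9 kcal/mol reaction energy in electronic energy between the separate, relaxed molecules of the two sides at B3LYP/6-31G(d)//B3LYP-D3(BJ)/def2-SVP in the gas phase. Next comes a -63.4 kcal/mol reaction energy in electronic energy between the separate, relaxed molecules of the two sides at PBE0-D3(BJ)/def2-SVP//B3LYP-D3(BJ)/def2-SVP in the gas phase. The series ends with a -60.2 kcal/mol reaction energy in electronic energy between the separate, relaxed molecules of the two sides at PBE0-D3(BJ)/def2-TZVP//B3LYP-D3(BJ)/def2-SVP in the gas phase.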